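Look at the groups around the reacting atoms in `n1c(c(n(C)c1[C:9]#[CH:6])-c1ccncc1)-c1ccc(F)cc1.c1cc(F)ccc1C[N:3]=[N+:8]=[N-:5]>>c1cc(ccc1C[n:3]1[c:9](-c2n(c(c(-c3ccc(F)cc3)n2)-c2ccncc2)C)[cH:6][n:5][n:8]1)F`. C9, the inner carbon of the alkyne, sits directly on the imidazole ring of the substrate, on the ring carbon between the two ring nitrogens. One of those nitrogens bears a methyl group. The ring carbon next to that nitrogen bears a pyridine ring, and the remaining ring carbon bears a fluorophenyl group. C6, the terminal alkyne carbon, bears one hydrogen. In the fluorobenzyl azide, N3 bears the benzylic methylene group, N8 in the middle carries the formal positive charge, and N5 at the terminus carries the formal negative charge.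

Set the two sides of the drawing next to each other: C6-N5 forms, C9-N3 forms, and a new ring closes through C9, C6, N5, N8 and N3. In the product, the fluorobenzyl group on N3 and the imidazole ring on C9 stand on neighbouring ring atoms, and C6 keeps its hydrogen.

This is a cycloaddition of an azide to a terminal alkyne that gives the 1,5-triazole. The source of both geometries and energies is a neural network potential named OrbMol v2. The potential was fitted to ωB97M-V with def2-TZVPD. Energies and geometries both carry a correction from a small network trained on similar steps at the potential's target DFT level.

How far apart are the atoms of the new bonds at the transition state? The transition state has lengths of 2.03 Å for C6-N5 and 2.23 Å for C9-N3. For comparison, the triazole has C6-N5 measuring 1.35 Å at the path's end and C9-N3 at 1.36 Å at the path's end.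

How much bonding do those distances carry? A word on the measure: Wiberg bond orders and charges were computed with GFN2-xTB. The forming bonds show a bond order of 0.34 for C6-N5 in the transition state and a bond order of 0.21 for C9-N3.

And what remains of the multiple bonds of the reactants? The carbon-carbon triple bond of the alkyne shows a bond order of 2.51 for C6-C9 at the transition state. The azide nitrogens show a bond order of 1.49 for N3-N8 and a bond order of 2.01 for N8-N5.

Which partner supplies electrons in this structure? The substrate has given up electron density at the saddle point, and the fluorobenzyl azide has taken up electron density at the saddle point.

How high is this saddle point, and where does the step finish? For the energies, gas-phase electronic energy is meant, counted from the complex of the two partners. This step carries a barrier that comes to 25.9 kcal/mol. As a whole it has a -64.3 kcal/mol reaction energy from start to end of the path. Only one starting conformer and arrangement of the partners was followed.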